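`Clc1cccc([N:3]=[N+:2]=[N-:9])c1.O=[N+]([O-])[C:6]1=[CH:1]CCC1`

Two bonds to make, N3-C1 and N9-C6, and none to break, in this step: `Clc1cccc([N:3]=[N+:2]=[N-:9])c1.O=[N+]([O-])[C:6]1=[CH:1]CCC1>>O=[N+]([O-])[C@@:6]12CCC[C@@H:1]1[N:3](c1cccc(Cl)c1)[N:2]=[N:9]2`. The azide `[N-:9]=[N+:2]=[N:3]c1cccc(Cl)c1` has three nitrogens in a row. N3 carries the chlorophenyl ring, N2 is the central nitrogen with the formal plus charge, and N9 is the terminal nitrogen with the formal minus charge. The other molecule, `O=[N+]([O-])[C:6]1=[CH:1]CCC1`, is a five-membered carbon ring with a nitro group on its double bond. That double bond is C1-C6: C6 bears the nitro group and C1 bears a hydrogen. Reading the labels across the arrow, N3 goes onto C1 and N9 goes onto C6, so the two ends of the azide bridge the two ends of the double bond. C1-C6 drops to a single bond, and so does N2-N3. In the product, C1 keeps its hydrogen and C6 keeps its nitro group. The product holds a second five-membered ring, fused to the first.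

As drawn, from left to right, this step is a 1,3-dipolar cycloaddition of an azide to an alkene.

Two things the drawing leaves open: where the transition state lies on the path, and how the two new bonds are timed against each other. Conventions for these notes. Unless the sentence names something else, read every energy as electronic energy at B3LYP-D3(BJ)/def2-SVP in the gas phase and every barrier as measured from the complex of the two partners. Bond orders are Wiberg bond orders in the IAO basis and charges are IAO charges.

The atoms to watch along the path are N3, C1, N9 and C6. In the calculation, 2% of the way along the stretch of the path in which the bonds change, the electronic energy at B3LYP-D3(BJ)/def2-SVP in the gas phase lies 13.7 kcal/mol above the complex of the two partners; N3-C1 measures 2.48 Å (bond order 0.07), N9-C6 measures 2.66 Å (0.04).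

Where does the transition state lie? 43% of the stretch of the path in which the bonds change lies before the transition state. The climb to it comes out as a 22.5 kcal/mol barrier at B3LYP-D3(BJ)/def2-SVP in the gas phase, in electronic energy, above the complex of the two partners. Beside it stands a 25.0 kcal/mol barrier at ωB97M-V/def2-TZVP//B3LYP-D3(BJ)/def2-SVP in the gas phase, in electronic energy, above the complex of the two partners. The path runs in one stage.

How far have the two forming bonds come at that point? Early or late is judged here by the bond orders: on average the two forming bonds have come 34% of their way at the transition state (early under 40%, late over 60%), which makes it early; the place on the way, in per cent of the stretch, is a second measure.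

Do N3-C1 and N9-C6 change together or one after the other? Along the path N3-C1 and N9-C6 change together. And how do the two compare at the transition state itself? N3-C1 and N9-C6 are about equally far along at the transition state. Where along the stretch does each bond reach half its change? N3-C1 reaches half of its change at 54% of the stretch of the path in which the bonds change, and N9-C6 reaches half of its change at 57% of that stretch.

Now N3, C1, N9 and C6 again, on the product side of the transition state. 75% of the way along the stretch of the path in which the bonds change, the electronic energy at B3LYP-D3(BJ)/def2-SVP in the gas phase lies 9.4 kcal/mol above the complex of the two partners; N3-C1 measures 1.79 Å (bond order 0.72), N9-C6 measures 1.83 Å (0.71). The point at 75% of that stretch is not the path's end: its energy stands 27.3 kcal/mol above the minimum at the product end of the path. The step comes with a reaction energy of -17.9 kcal/mol at B3LYP-D3(BJ)/def2-SVP in the gas phase, in electronic energy, between the minima at the two ends of the path.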